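The step to follow is `O=C1CC[N+:6](=[CH2:8])[N-:3]1.C/[CH:7]=[CH:9]/C=O>>C[C@@H:7]1[N:3]2C(=O)CC[N:6]2[CH2:8][C@H:9]1C=O`. In `O=C1CC[N+:6](=[CH2:8])[N-:3]1`, N3 is drawn as the negative end and is bonded to the ring carbonyl carbon. N6, drawn as the positive centre, is bonded to N3 and joined by a double bond to the methylene carbon C8, which has two hydrogens and no other group. The ring in this molecule has five members, among them two methylene carbons and the carbonyl carbon. Those two methylene carbons link N6 to the carbonyl carbon. In `C/[CH:7]=[CH:9]/C=O`, the double bond C9-C7 has a methyl group on C7 and a formyl group on C9, and each of these two carbons has one hydrogen.

The step drawn here, read from left to right, is a 1,3-dipolar cycloaddition of an azomethine imine to an alkene.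

Two bonds form: C8-C9 joins the methylene end to the carbon with the formyl group, and N3-C7 joins the negative nitrogen to the carbon with the methyl group. C8-N6 drops to a single bond, and C9-C7 drops to a single bond. The ring carbonyl and the formyl group take part in none of the drawn bond changes. The product, `C[C@H:7]1[C@H:9](C=O)[CH2:8][N:6]2CCC(=O)[N:3]12`, has two five-membered rings that share the nitrogen-nitrogen bond. C7 and C9 are neighbours in the new ring and are drawn as defined stereocentres. The transition state of this path is endo, with the formyl group as reference group, and s-cis.

The path can now be followed from the reactant end. The level is B3LYP-D3(BJ)/def2-SVP in the gas phase, the energies are given in electronic energy and a barrier is counted from the complex of the two partners, unless something else is named. Charges are IAO charges and bond orders are Wiberg bond orders in the IAO basis. Along the path the bonds change in one stage. The atoms to watch are C8 with C9, and N3 with C7. 4% into the stretch of the path in which the bonds change, the electronic energy at B3LYP-D3(BJ)/def2-SVP in the gas phase stands at 2.7 kcal/mol above the complex of the two partners; C8-C9 is 2.86 Å long (bond order 0.04), N3-C7 is 2.47 Å long (0.10).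

Where does the transition state lie? The transition state lies at 49% of the stretch of the path in which the bonds change. How high does it stand? The calculation gives a barrier of 10.1 kcal/mol above the complex of the two partners, in electronic energy at B3LYP-D3(BJ)/def2-SVP in the gas phase. Beside it stands a barrier of 11.5 kcal/mol above the complex of the two partners, in electronic energy at ωB97M-V/def2-TZVP//B3LYP-D3(BJ)/def2-SVP in the gas phase. How far have the bond changes come at the transition state? Judged by how far the bond changes have come at the transition state, 39% on average (under 40% early, over 60% late), the transition state is early; the per cent of the stretch says where it lies on the way, which is another measure.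

Beyond the saddle point, attention returns to C8-C9 and N3-C7. 100% into the stretch of the path in which the bonds change, the electronic energy at B3LYP-D3(BJ)/def2-SVP in the gas phase stands at 17.6 kcal/mol below the complex of the two partners; C8-C9 is 1.61 Å long (bond order 0.91), N3-C7 is 1.51 Å long (0.92). At 100% of that stretch the path is not yet at its end: the energy there lies 6.9 kcal/mol above the minimum at the product end of the path. The step has a reaction energy of -24.5 kcal/mol between the minima at the two ends of the path, in electronic energy at B3LYP-D3(BJ)/def2-SVP in the gas phase.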